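`C/[C:6](C1OCCO1)=[S+:3]\[O-:9].FC(F)(F)[C:5]#[CH:2]>>C[C@@:6]1(C2OCCO2)[S:3][O:9][CH:2]=[C:5]1C(F)(F)F`

`C/[C:6](C1OCCO1)=[S+:3]\[O-:9].C[C:5]#[CH:2]>>C[C@:6]1(C2OCCO2)[S:3][O:9][CH:2]=[C:5]1C`

Read from left to right, both reactions drawn here are of one class: each is a 1,3-dipolar cycloaddition of a sulfine (a thiocarbonyl oxide) to an alkyne.

One thing differs between the two reactions: the group on the alkyne, a trifluoromethyl group in the trifluoromethyl member and a methyl group in the methyl member. Everything else is the same, atom for atom. The products are drawn with opposite configurations at C6, but that choice is arbitrary: each reaction gives both mirror images of its product. The sulfine is the same partner in both reactions. Its C6 is double-bonded to S3, S3 carries the positive formal charge, and O9, attached to S3, carries the negative one. C6 also bears a methyl group and a dioxolane ring, joined through the ring carbon that stands between the two ring oxygens. The other partner is a terminal alkyne: trifluoropropyne in the trifluoromethyl member, propyne in the methyl member. C2 carries the hydrogen.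

Two bonds form in each reaction: C6-C5 and O9-C2. No bond is drawn as breaking, and neither partner sheds an atom. C6-S3 drops to a single bond, and the formal charges on S3 and O9 are gone from the drawing. The triple bond C5-C2 appears as a double bond in the product. The changed group sits directly on C5, an atom of a new bond. Each product is a ring of five atoms, running C6, S3, O9, C2, C5. In that ring, C6 has four single bonds: to its methyl group, the dioxolane ring, S3 and C5.

Every barrier below is an electronic energy in the gas phase; a barrier means, for both members, the height above the separated molecules; the energies at both levels rest on the geometries optimised at B3LYP-D3(BJ)/def2-SVP; no lower barrier is named where the two lie within 1.0 kcal/mol.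

The trifluoromethyl member's barrier stands at 8.7 kcal/mol and the methyl member's at 16.6 kcal/mol at B3LYP-D3(BJ)/def2-SVP: the two lie 7.9 kcal/mol apart, and the trifluoromethyl member has the lower barrier.

The barriers at B3LYP-D3(BJ)/def2-TZVP are 18.7 kcal/mol for the trifluoromethyl member and 25.1 kcal/mol for the methyl member: the trifluoromethyl member has the lower barrier, by 6.4 kcal/mol.

Set against B3LYP-D3(BJ)/def2-SVP, B3LYP-D3(BJ)/def2-TZVP moves the trifluoromethyl member's barrier by +10.0 kcal/mol and the methyl member's by +8.5 kcal/mol; the gap between the two, counted as the methyl member's barrier less the trifluoromethyl member's, changes from +7.9 kcal/mol to +6.4 kcal/mol, by 1.5 kcal/mol.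

Taking the counted pairs of the class together, 562 pairs of 457 reactions, a barrier's move has a median size of 8.1 kcal/mol, a gap's move one of 0.6 kcal/mol, and eight of ten gaps move by no more than 1.0 kcal/mol; among the 276 pairs with a called gap at B3LYP-D3(BJ)/def2-SVP the order is the same at B3LYP-D3(BJ)/def2-TZVP for 217, the other way round for none and too close to call for 59; the count takes in this pair too.

If a further pair of this class is in question, the gap at B3LYP-D3(BJ)/def2-TZVP is usually found within 1.0 kcal/mol of the gap at B3LYP-D3(BJ)/def2-SVP; against a gap's 0.6 kcal/mol, a barrier's own median move is 8.1 kcal/mol: twice as much or more; none of these numbers says how accurate either level is.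

Here the gap moves by 1.5 kcal/mol, which is beyond the allowance of 1.0 kcal/mol; and the order stands: the lower barrier is the trifluoromethyl member's at B3LYP-D3(BJ)/def2-SVP and at B3LYP-D3(BJ)/def2-TZVP.

How often such an estimate holds was counted on some computed cases of the class; for further cases it may hold less often.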